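`[N-:8]=[N+:2]=[O:1].COC(=O)[C:7](OC(C)=O)=[CH2:9]`

The ring in which everything happens here has five members: O1, N2 and N8 from the triatomic partner `[N-:8]=[N+:2]=[O:1]`, and C7 and C9 from the alkene `COC(=O)[C:7](OC(C)=O)=[CH2:9]`. The reacting atoms keep this ring of five at the transition state, with the carbonyl group of the methyl ester s-cis to the reacting C7-C9 double bond. The whole change is written as `[N-:8]=[N+:2]=[O:1].COC(=O)[C:7](OC(C)=O)=[CH2:9]>>COC(=O)[C@@:7]1(OC(C)=O)[N:8]=[N:2][O:1][CH2:9]1`.

Reading the drawn structures, O1 and N8 are the two termini of the three-atom unit, with N2 between them. C9 is the unsubstituted methylene end of the alkene. C7 is the carbon that carries both the methyl ester group and the acetoxy group. Two bonds form: O1-C9 closes at the methylene end, and N8-C7 closes at the substituted carbon. Within the ring, C9-C7 drops to a single bond and O1-N2 drops to a single bond as well. The product `COC(=O)[C@:7]1(OC(C)=O)[CH2:9][O:1][N:2]=[N:8]1` is a five-membered heterocycle in which C7 has become a stereocentre bearing four different groups.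

Three questions are left open by the drawings. Where along the path does the transition state lie? How far has each new bond come at that point, and at what distance do the atoms stand? How high is the climb? To speak of progress at all a convention is needed, and bond orders are Wiberg bond orders in the IAO basis. For the energies, unless something else is named, an energy here is an electronic energy at B3LYP-D3(BJ)/def2-SVP in the gas phase, and a barrier is counted from the complex of the two partners.

On the shape of the profile, the path has a single stage. The position of the saddle point within it is the next matter, and the transition state lies at 48% of the stretch of the path in which the bonds change; judged by how far the bond changes have come, the transition state is central. What deserves attention in the molecule there is the pair of contacts that close the ring, one at the methylene carbon and one at the carbon with two substituents. 48% into the stretch of the path in which the bonds change, the electronic energy at B3LYP-D3(BJ)/def2-SVP in the gas phase stands at 32.4 kcal/mol above the complex of the two partners; O1-C9 is 1.94 Å long (bond order 0.43), N8-C7 is 2.09 Å long (0.38).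

How does each of the two forming bonds distribute its change over the path? For the oxygen end, O1-C9 reaches half of its change at 51% of the stretch of the path in which the bonds change, and for the nitrogen end, N8-C7 reaches half of its change at 56% of that stretch.

The height of the summit is then a barrier in electronic energy above the complex of the two partners at B3LYP-D3(BJ)/def2-SVP in the gas phase that comes to 32.4 kcal/mol. A single-point treatment on the same geometry yields a barrier in electronic energy above the complex of the two partners at ωB97M-V/def2-TZVP//B3LYP-D3(BJ)/def2-SVP in the gas phase that comes to 35.5 kcal/mol.

Beyond the summit the same two contacts remain the thing to watch, now on the product side of the path, alongside the energy still held above the starting complex. 75% into the stretch of the path in which the bonds change, the electronic energy at B3LYP-D3(BJ)/def2-SVP in the gas phase stands at 22.6 kcal/mol above the complex of the two partners; O1-C9 is 1.66 Å long (bond order 0.75), N8-C7 is 1.85 Å long (0.67).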